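Look at what is drawn, class: `C1[C@](C[C@H]2CC[C@@H]1C2)(c1ccc(cc1)F)[CH2:1].[CH:5](=[CH2:3])C#N>>c1([C@]2([CH2:1][CH2:3][CH:5]C#N)C[C@H]3C[C@@H](C2)CC3)ccc(cc1)F`. What sits on the reacting atoms? C1 is a radical methylene carbon, and its neighbour is a ring carbon with no hydrogen that carries a fluorophenyl group. C3 is the bare methylene end of the alkene, and C5 next to it bears the cyano group. Which bonds change? C1-C3 forms, C3-C5 becomes single, and the radical ends up on C5. The change drawn is an addition of a carbon radical to an alkene that bears an acceptor group.

What would you forecast from the structures alone? The forecaster reasoned that the step should release energy. It expected an early transition state for that reason. It judged that polar effects should help. It thought the quaternary centre next to C1 would restrict the approach somewhat. The forecaster argued that the aryl and bicyclic groups would bind the acrylonitrile. It reasoned that part of that binding would be lost at the transition state, which should lift the barrier. It expected the forming bond to show the early character, offset slightly by the restricted approach.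

How long are the two bonds at the transition state? The optimised structure has a C1-C3 separation of 2.34 Å in the transition structure and C3-C5 measuring 1.35 Å in the transition structure. The guess of 2.33 Å for C1-C3 is 0.01 Å shorter than the calculated value. For the alkene, the geometry shows C3-C5 at 1.33 Å at the start of the path. The product has C1-C3 measuring 1.53 Å at the product end and C3-C5 measuring 1.49 Å at the product end.

Now, how large is the barrier? Gas-phase electronic energy is meant, counted from the complex of both partners. Both geometries and energies were obtained with OrbMol v2, which is a neural network potential. The computation gives a barrier of 4.1 kcal/mol. The blind forecast of 7.5 kcal/mol for the barrier lies 3.4 kcal/mol over the calculated value. And the energy of the whole step? For that, the computation gives a -30.8 kcal/mol reaction energy, between the path's two minima. Only one starting arrangement and conformer of the partners was followed. The potential stands in for ωB97M-V/def2-TZVPD.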